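We start with what sits on the reacting atoms, reading from the drawing: `[N-:2]=[N+:6]=[O:9].COC(C[C:5]#[CH:7])OC>>COC(C[c:5]1[n:2][n:6][o:9][cH:7]1)OC`. On the left we have a chain of three atoms: N2 at one end with a formal negative charge, N6 in the middle with a formal positive charge, and O9 at the other end. On the right we have the triple bond C7-C5. C7 carries a hydrogen. C5 carries a methylene group, and that methylene leads to a carbon bearing two methoxy groups.

As drawn, from left to right, this step is a 1,3-dipolar cycloaddition of nitrous oxide to an alkyne.

Two bonds form, O9-C7 and N2-C5. The product ring has five atoms.

How hard should this be? The forecaster reasoned that nitrous oxide would be a stiff, linear and poor dipole. Bending it should cost real energy for a modest gain in overlap. The forecaster judged that the alkyl group on the alkyne would do little to speed the addition. For the product side, the forecaster argued that two new sigma bonds in place of two pi bonds would pay well. The forecaster thought that nitrous oxide would also give up stored energy. The forecaster assumed that a weak nitrogen-oxygen single bond in the new ring would trim that release.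

Now we need a convention: energies are given in electronic energy at ωB97M-V/def2-TZVP//B3LYP-D3(BJ)/def2-SVP in the gas phase and a barrier is counted from the separated molecules, unless something else is named. At the saddle point the five reacting atoms form a ring, and the calculation assigns the step a 28.4 kcal/mol barrier in electronic energy above the separated molecules at ωB97M-V/def2-TZVP//B3LYP-D3(BJ)/def2-SVP in the gas phase. The blind forecast of 27.0 kcal/mol for the barrier in electronic energy above the separated molecules at ωB97M-V/def2-TZVP//B3LYP-D3(BJ)/def2-SVP in the gas phase proved 1.4 kcal/mol too low, which counts as a hit.

Let us walk along the kinds of energy. Next on the board comes a 29.1 kcal/mol barrier in electronic energy with zero-point energy above the separated molecules at ωB97M-V/def2-TZVP//B3LYP-D3(BJ)/def2-SVP in the gas phase. Then we write a 28.5 kcal/mol barrier in enthalpy above the separated molecules at ωB97M-V/def2-TZVP//B3LYP-D3(BJ)/def2-SVP in the gas phase. Free energy brings a 39.2 kcal/mol barrier in free energy (harmonic, 1 atm) above the separated molecules at ωB97M-V/def2-TZVP//B3LYP-D3(BJ)/def2-SVP in the gas phase. The other standard state gives a 37.4 kcal/mol barrier in free energy (harmonic, 1 M) above the separated molecules at ωB97M-V/def2-TZVP//B3LYP-D3(BJ)/def2-SVP in the gas phase.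

The treatment of low modes after Grimme gives each vibration an entropy between that of a harmonic oscillator and that of a free rotor, the softer the vibration the closer to the rotor, while zero-point energy and enthalpy stay harmonic. With it we arrive at a 40.0 kcal/mol barrier in free energy (low modes after Grimme, 1 atm) above the separated molecules at ωB97M-V/def2-TZVP//B3LYP-D3(BJ)/def2-SVP in the gas phase. At the other standard state we arrive at a 38.1 kcal/mol barrier in free energy (low modes after Grimme, 1 M) above the separated molecules at ωB97M-V/def2-TZVP//B3LYP-D3(BJ)/def2-SVP in the gas phase.

Now we keep the geometries and change the method. One set of structures, the saddle point and the minima on both sides as optimised at B3LYP-D3(BJ)/def2-SVP, gives a barrier in electronic energy above the separated molecules in the gas phase of 23.2 kcal/mol at B3LYP-D3(BJ)/def2-SVP, 25.3 kcal/mol at B3LYP/6-31G(d), 26.0 kcal/mol at PBE0-D3(BJ)/def2-TZVP and 28.4 kcal/mol at ωB97M-V/def2-TZVP. Taking the geometry's own level as reference, from B3LYP-D3(BJ)/def2-SVP to B3LYP/6-31G(d)//B3LYP-D3(BJ)/def2-SVP the barrier, counted from the separated molecules, rises by 2.1 kcal/mol; both barriers are in electronic energy in the gas phase. From B3LYP-D3(BJ)/def2-SVP to PBE0-D3(BJ)/def2-TZVP//B3LYP-D3(BJ)/def2-SVP the barrier, counted from the separated molecules, rises by 2.8 kcal/mol; both barriers are in electronic energy in the gas phase.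

Where does the step lead? The step has a -41.9 kcal/mol reaction energy in electronic energy between the minima at the two ends of the path at ωB97M-V/def2-TZVP//B3LYP-D3(BJ)/def2-SVP in the gas phase. It also has a -40.2 kcal/mol reaction energy in electronic energy between the minima at the two ends of the path at B3LYP-D3(BJ)/def2-SVP in the gas phase. We write down a -46.5 kcal/mol reaction energy in electronic energy between the separate, relaxed molecules of the two sides at ωB97M-V/def2-TZVP//B3LYP-D3(BJ)/def2-SVP in the gas phase. The blind forecast of -33.0 kcal/mol for the reaction energy in electronic energy between the separate, relaxed molecules of the two sides at ωB97M-V/def2-TZVP//B3LYP-D3(BJ)/def2-SVP in the gas phase proved 13.5 kcal/mol too high.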